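A: Let us begin with what the forecaster could see. It had the drawn structures, `C#C/[C:7]([CH3:5])=[N:6]/[OH:1]` going to `C#CC(=C)N=O` and `[H][H]`, the list of bonds that change, and the method. It had no number from the calculation.

B: And what do the drawings alone say?

A: A methyl group and an ethynyl group sit on C7, and C7 is doubly bonded to N6, which carries the hydroxyl group. C5-H5 breaks, O1-H1 breaks, and H5-H1 forms. The reacting atoms H5, C5, C7, N6, O1 and H1 close a ring of six.

B: How did it get from there to a barrier?

A: The forecaster reasoned that a closed cyclic array should cost less than cleaving the bonds one by one. It also expected the cost to stay high, since two strong bonds to hydrogen would have to give way while the new one would be only partly made. The forecaster thought that the ethynyl group would offer the ring no special help.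

B: And the position of the saddle point?

A: The forecaster judged that the nitroso product should be weakly bound, so it expected the transition state to lie toward the product side. H5-H1 was expected to be close to its value in the free molecule. O1-H1 should, in the forecaster's view, already be stretched.

B: Then to the geometry. Where do the two hydrogens start?

A: The calculation gives a C5-H5 distance of 1.10 Å at the reactant end of the path and an O1-H1 distance of 0.98 Å.

B: And at the saddle point?

A: There it finds lengths of 0.87 Å for H5-H1 and 1.75 Å for C5-H5 and 1.53 Å for O1-H1 at the transition state. For reference, the released molecule has an H5-H1 distance of 0.76 Å at the product end of the path.

B: Distances are one measure. What do the bond orders add?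

A: A word on definitions: the bond orders are of Wiberg's kind, in the IAO basis and the charges are IAO charges, at B3LYP-D3(BJ)/def2-SVP. By that measure, the bond order of C5-H5 at the transition state, 0.25, and that of O1-H1, 0.25, are about the same. The new bond appears as H5-H1 with a bond order of 0.64 at the transition state.

B: What of the skeleton between C5 and O1?

A: The calculation gives C5-C7 with a bond order of 1.43, C7-N6 with a bond order of 1.30 and N6-O1 with a bond order of 1.55.

B: How far along is the whole event?

A: According to the calculation, the three forming and breaking bonds have made 70% of their change in bond order on average. As for the course of the path, along the path the bonds change in one stage.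

B: Do the hydrogens carry much charge as they meet?

A: H1 begins with a charge of 0.33 e on H1 at the reactant end of the path, and the calculation then gives a charge of 0.10 e on H1 at the transition state. For its partner it gives a charge of -0.01 e on H5.

B: Now the energies. By what convention?

A: Here energies are given in electronic energy at ωB97M-V/def2-TZVP//B3LYP-D3(BJ)/def2-SVP in the gas phase, unless something else is named, and a barrier is counted from the minimum at the reactant end of the path. The calculation gives a barrier of 73.3 kcal/mol in electronic energy above the minimum at the reactant end of the path at ωB97M-V/def2-TZVP//B3LYP-D3(BJ)/def2-SVP in the gas phase.

B: And the far end of the path?

A: The calculation gives a reaction energy of 49.4 kcal/mol in electronic energy between the minima at the two ends of the path at ωB97M-V/def2-TZVP//B3LYP-D3(BJ)/def2-SVP in the gas phase.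

B: Does the barrier depend on the functional?

A: The calculation says that on this one geometry the barrier in electronic energy above the minimum at the reactant end of the path in the gas phase comes to 66.7 kcal/mol at B3LYP-D3(BJ)/def2-SVP, 74.8 kcal/mol at M06-2X/def2-TZVP and 73.3 kcal/mol at ωB97M-V/def2-TZVP.

B: Then the guesses, one at a time. The height?

A: On the height, the blind forecast of 62.0 kcal/mol for the barrier in electronic energy above the minimum at the reactant end of the path at ωB97M-V/def2-TZVP//B3LYP-D3(BJ)/def2-SVP in the gas phase came out 11.3 kcal/mol too low.

B: The place of the saddle point?

A: On that, the blind forecast that the transition state would be late holds: this is a late transition state.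

B: The new bond?

A: For the bond between the two hydrogens, the blind forecast of 0.95 Å for H5-H1 at the transition state came out 0.08 Å too long, which counts as a hit.

B: And the hydroxyl bond?

A: For that one, the forecast of 1.35 Å for O1-H1 came out 0.18 Å too short.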